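`CO[C@:1]12[CH:7]=[CH:8][C@H:3]([C:9](=O)[O:11]1)[CH:2]=[C:6]2C>>CO[c:1]1[cH:7][cH:8][cH:3][cH:2][c:6]1C.O=[C:9]=[O:11]`

`C[C:6]1=[CH:2][C@H:3]2[C:9](=O)[O:11][C@:1]1(C(F)(F)F)[CH:7]=[CH:8]2>>O=[C:9]=[O:11].C[c:6]1[c:1](C(F)(F)F)[cH:7][cH:8][cH:3][cH:2]1`

The two reactions drawn here belong to one class: read from left to right, each is a retro-Diels-Alder loss of carbon dioxide from the bicyclic adduct of a 2-pyrone and an alkyne.

The methoxy member and the trifluoromethyl member share one skeleton. Two bridgehead carbons, C1 and C3, are linked by three bridges: the alkene C7 and C8, the alkene C6 and C2, which carries a methyl group on C6, and the lactone bridge of O11 and C9, with its carbonyl group on C9. O11 is bonded to C1, and C9 is bonded to C3. Each molecule is therefore a bicyclic lactone with two carbon-carbon double bonds. In both reactions, two bonds break, C3-C9 and C1-O11, and no new bond between separate atoms is drawn. C9 and O11 leave with the carbonyl oxygen as carbon dioxide, in which O11-C9 rises to a double bond. The carbocycle through C1, C7, C8, C3, C2 and C6 ends as a benzene ring. The one group that differs stands on C1: a methoxy group in the methoxy member, a trifluoromethyl group in the trifluoromethyl member. It sits directly on a reacting atom, at the bridgehead whose bond to O11 breaks, and C3 is the opposite bridgehead. The products are carbon dioxide and a benzene ring bearing the varied group on C1 and the methyl group on the neighbouring C6.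

Each structure is the one optimised in the gas phase, with the solvent model added by a single-point calculation; the kind of energy and the level stay the same throughout: electronic energy, at B3LYP-D3(BJ)/def2-SVP; both members' barriers are counted from the reactant at its lowest located minimum; two barriers that lie 1.0 kcal/mol or less apart count as too close to call.

The methoxy member's barrier stands at 7.6 kcal/mol and the trifluoromethyl member's at 16.1 kcal/mol in the gas phase; the methoxy member's is the lower by 8.5 kcal/mol.

The methoxy member comes to a barrier of 4.6 kcal/mol in a conductor-like polarizable continuum model of acetonitrile, the trifluoromethyl member to one of 15.1 kcal/mol; the gap is 10.5 kcal/mol, and the lower barrier is the methoxy member's.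

The change from the gas phase to the conductor-like model of acetonitrile moves the methoxy member's barrier by -3.0 kcal/mol and the trifluoromethyl member's by -1.0 kcal/mol: the gap (the trifluoromethyl member's barrier less the methoxy member's) goes from +8.5 kcal/mol to +10.5 kcal/mol and so moves by 2.0 kcal/mol.

Taking the counted pairs of the class together, 329 pairs of 247 reactions, 1.0 kcal/mol is the median size of a barrier's move and 0.4 kcal/mol that of a gap's; eight of ten gaps move by 0.7 kcal/mol or less; of the 129 pairs whose gap is called in the gas phase, the order in the conductor-like model of acetonitrile is the same in 109, the reverse in none and too close to call in 20; this pair is one of those counted.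

If a further pair of this class is in question, the gap in the conductor-like model of acetonitrile is estimated as the gap in the gas phase, plus or minus 0.7 kcal/mol in eight cases of ten; the barriers themselves move at least twice as far: 1.0 kcal/mol in the median against 0.4 kcal/mol; the 0.7 kcal/mol comes from the spread of the gaps' moves and says nothing of the error of the continuum model.

Here the gap moves by 2.0 kcal/mol, which is beyond the allowance of 0.7 kcal/mol; the methoxy member has the lower barrier in the gas phase and in the conductor-like model of acetonitrile alike: the order holds.

How often such an estimate holds was counted on some computed cases of the class; for further cases it may hold less often.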